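Which bonds have to change in `Fc1cc(F)cc([C@H:7]([CH2:2][CH:3]=[CH2:8])[CH:5]=[CH2:6])c1>>Fc1cc(F)cc(/[CH:7]=[CH:5]/[CH2:6][CH2:8][CH:3]=[CH2:2])c1`, and how high is the barrier for that change?

C8-C6 forms and C2-C7 breaks: those are the two bonds that have to be made and broken. Start from the left-hand structure and read along its carbon chain: C6, C5, C7, C2, C3, C8. C5 and C6 share a double bond, C3 and C8 share a double bond, and between these two double bonds lie C7 and C2, joined by a single bond. C6 and C8 are the two methylene ends of the chain. C7 carries one hydrogen and the difluorophenyl group, and it is the stereocentre of the reactant.

Now follow the electrons through the chain. The two methylene ends, C6 and C8, bond to each other, and the chain opens between C2 and C7. The valences of the carbons balance when the double bonds shift: C3-C2 rises to a double bond, C7-C5 rises to a double bond, C8-C3 drops to a single bond and C5-C6 drops to a single bond. Each of the six bonds that change lies in the chain, and the bond from C7 to the difluorophenyl group stays a single bond.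

Read the right-hand structure along its chain: C7, C5, C6, C8, C3, C2. C7 and C5 share a double bond, drawn trans, with the difluorophenyl group on C7 and C6 on C5 on opposite sides of it. C6 and C8 are two neighbouring methylene groups, and C3 and C2 share a terminal double bond with C2 as the methylene end. The product has no stereocentre. The calculation locates one saddle point for this step, where the reacting atoms C7, C2, C3, C8, C6 and C5 form a ring of six atoms in the shape of a boat.

Energies are electronic, at B3LYP-D3(BJ)/def2-SVP; the barrier is counted from the minimum at the reactant end of the path; each number in a solvent rests on single points at the gas-phase geometries and is set against the gas phase; 0.5 kcal/mol or less counts as about the same. The calculation gives the step a barrier of 33.9 kcal/mol in the gas phase. In the conductor-like model acetonitrile lowers the barrier by 0.5 kcal/mol and toluene lowers it by 0.2 kcal/mol: both count as about the same as in the gas phase. In SMD acetonitrile lowers the barrier by 0.8 kcal/mol and toluene lowers it by 0.5 kcal/mol: the second counts as about the same as in the gas phase. Which of the two continuum models is used, the conductor-like one or SMD, moves the barrier by no more than 0.5 kcal/mol for either solvent. Charges are IAO charges. The labelled atoms are, as drawn, the six chain carbons C2, C3, C5, C6, C7 and C8: at them C8-C6 forms, C2-C7 breaks, C3-C2 and C7-C5 rise to double bonds, and C8-C3 and C5-C6 drop to single bonds. Signs aside, the labelled atoms bear about as much charge at the transition state as at the reactant end of the path. Of every 100 steps computed alike whose labelled atoms bear about as much charge, signs aside, at the transition state, acetonitrile in the conductor-like model lowers the barrier in 51, leaves it about the same in 33 and raises it in 16: this step is one of the 33 with about the same barrier; in SMD acetonitrile lowers this step's barrier. On the same geometries the more reliable ωB97M-V/def2-TZVP gives this step a gas-phase barrier of 43.2 kcal/mol.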